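I look at the groups first. The reaction is `C/[CH:4]=[CH:6]/[CH:5]=[CH2:8].CO/[CH:1]=[CH:3]/C=O>>CO[C@H:1]1[C@@H:4](C)[CH:6]=[CH:5][CH2:8][C@@H:3]1C=O`. On the first molecule a methyl group sits on C4, and C8 is a methylene end. C6 and C5 are the inner carbons, and each carries only hydrogen. On the second molecule a methoxy group sits on C1 and a formyl group sits on C3. Each carbon of C3-C1 therefore carries one group.

Now the bonds. Two bonds form: C8-C3 and C4-C1. The carbon with the methyl group is joined to the carbon with the methoxy group, and the methylene end is joined to the carbon with the formyl group. C1, C3, C4, C5, C6 and C8 make a six-membered ring in the product as drawn. C3-C1 drops to a single bond. C8-C5 and C6-C4 drop to single bonds. C5-C6 rises to a double bond.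

As drawn, from left to right, this step is a Diels-Alder reaction.

I fix the shape next. At the saddle point the reacting atoms form a ring of six atoms. This saddle point is exo, with formyl as the reference group, and s-cis at the carbonyl group on C3. It and the minima on both sides were optimised at B3LYP-D3(BJ)/def2-SVP in the gas phase. Both B3LYP/6-31G(d) and ωB97X-D/6-311+G(d,p) enter as single points on those structures.

Three questions are open. What does each change of level do to the barrier? How high is the barrier at each level? What energy separates the two sides of the step?

I settle the convention before any energy. Unless something else is named, an energy here is an electronic energy at B3LYP-D3(BJ)/def2-SVP in the gas phase and a barrier is counted from the separated molecules.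

I take the shifts one at a time. For the first one, going from B3LYP-D3(BJ)/def2-SVP to B3LYP/6-31G(d)//B3LYP-D3(BJ)/def2-SVP, in electronic energy in the gas phase, raises the barrier, counted from the separated molecules, by 10.9 kcal/mol. For the second one, going from B3LYP-D3(BJ)/def2-SVP to ωB97X-D/6-311+G(d,p)//B3LYP-D3(BJ)/def2-SVP, in electronic energy in the gas phase, raises the barrier, counted from the separated molecules, by 5.9 kcal/mol.

I turn to the barriers themselves, and keeping the structures of the saddle point and of the minima on both sides as B3LYP-D3(BJ)/def2-SVP gave them, the barrier in electronic energy above the separated molecules in the gas phase is 18.8 kcal/mol at B3LYP-D3(BJ)/def2-SVP, 29.7 kcal/mol at B3LYP/6-31G(d) and 24.7 kcal/mol at ωB97X-D/6-311+G(d,p).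

That leaves the two ends of the step. The calculation assigns the step a reaction energy of -33.4 kcal/mol in electronic energy between the separate, relaxed molecules of the two sides at B3LYP-D3(BJ)/def2-SVP in the gas phase. Beside it stands a reaction energy of -23.6 kcal/mol in electronic energy between the separate, relaxed molecules of the two sides at B3LYP/6-31G(d)//B3LYP-D3(BJ)/def2-SVP in the gas phase. Then comes a reaction energy of -36.4 kcal/mol in electronic energy between the separate, relaxed molecules of the two sides at ωB97X-D/6-311+G(d,p)//B3LYP-D3(BJ)/def2-SVP in the gas phase.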